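`C[C:8]1(C)[C:9](=O)[O:6][C@@H:3]1c1ccncc1>>C[C:8](C)=[CH:3]c1ccncc1.O=[C:9]=[O:6]`

`CC(C)(C)[C@@H:3]1[O:6][C:9](=O)[C:8]1(C)C>>CC(C)(C)[CH:3]=[C:8](C)C.O=[C:9]=[O:6]`

One class holds both reactions shown: taken from left to right as drawn, either one is a loss of carbon dioxide from a beta-lactone ([2+2] cycloreversion to an alkene).

One swap separates the two: the group on C3 is a 4-pyridyl ring in the 4-pyridyl member and a tert-butyl group in the tert-butyl member. Left-hand side of each member: one molecule, a four-membered lactone ring. Its ring atoms are C3, O6, C9 and C8, in that order, with C8 bonded to C3. C9 carries the carbonyl oxygen, C8 carries two methyl groups, and C3 carries one hydrogen and the varied group. Right-hand side of each member: two molecules, an alkene and carbon dioxide. In both members, C8-C9 breaks and C3-O6 breaks. C8-C3 rises to a double bond, the double bond of the alkene. O6-C9 rises to a double bond, one of the two in carbon dioxide. The varied group sits directly on C3, an atom whose bonds change: on a ring carbon of the lactone on the left, on an alkene carbon on the right. The 4-pyridyl ring is attached through the carbon opposite its nitrogen, and that nitrogen sits further off from C3. The tert-butyl group is attached through its central carbon.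

One definition serves both members: right-hand side less left-hand side, taken between the separate, relaxed molecules of the two sides; reaction energies are ranked with their signs, the more negative being the lower, and not ranked at 1.0 kcal/mol or less apart; the structures of reactants and products were optimised once, at B3LYP-D3(BJ)/def2-SVP, and their harmonic frequencies come from that level too; the reaction energies compared come from the single level B3LYP-D3(BJ)/def2-SVP, for the gas phase; free energy is meant at 298.15 K, with each molecule as an ideal gas at 1 atm; both reactions split one molecule into two; the entropy gained with the new free motion enters only the free energy, with a minus sign. The 4-pyridyl member's reaction energy in electronic energy amounts to -10.9 kcal/mol, the tert-butyl member's to -6.9 kcal/mol: the 4-pyridyl member is lower in reaction energy by 4.0 kcal/mol. The reaction energies in free energy are -24.7 kcal/mol (the 4-pyridyl member) and -21.2 kcal/mol (the tert-butyl member): a difference of 3.5 kcal/mol, and the 4-pyridyl member lies lower. Run the tert-butyl member's reaction forwards and the 4-pyridyl member's backwards, on paper: the energy of that exchange is the tert-butyl member's reaction energy less the 4-pyridyl member's. As the kind of energy changes, the 4-pyridyl member's reaction energy shifts by -13.8 kcal/mol, the tert-butyl member's by -14.3 kcal/mol; the difference was +4.0 kcal/mol and becomes +3.5 kcal/mol: a change of 0.5 kcal/mol. Within the class (196 counted pairs from 106 reactions), 0.4 kcal/mol is the median size of a difference's change, 13.7 kcal/mol that of a reaction energy's shift; in eight pairs out of ten the change is 0.7 kcal/mol or less; of 140 pairs with a lower member in electronic energy, that member is still the lower in free energy in 133, the other one in none, and the call is too close in 7; that count includes this pair. If a further pair from the class is to be judged, take the difference in free energy to be its value in electronic energy: within 0.7 kcal/mol of that value eight times out of ten; of the 140 ranked pairs the ranking survives in 133; one reaction energy alone shifts by 13.7 kcal/mol in the median, at least double the 0.4 kcal/mol of a difference; the counts compare one setting with the other and give no verdict on the harmonic treatment. The rule, applied to this pair, misses by 0.5 kcal/mol, within the 0.7 kcal/mol allowed; the ranking is the same both times: the 4-pyridyl member lies lower in electronic energy and in free energy.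

How often such an estimate holds was counted on some computed cases of the class; for further cases it may hold less often.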